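The partner `[CH:5]#[N+:7][CH2-:6]` is a chain of three heavy atoms: C5 at one end bears a single hydrogen, C6 at the other end is a methylene carbon, and N7 stands between them and bears no hydrogen at all. As drawn, N7 carries a formal positive charge and C6 a formal negative charge, and a triple bond ties C5 to N7. The other partner, `CS/[CH:4]=[CH:1]/C`, is an alkene that carries no formal charge: C4 bears a methylthio group through its sulfur atom, C1 bears a methyl group, each of the two carbons keeps one hydrogen, and the two groups are drawn on opposite sides of the double bond. The reaction as a whole is `[CH:5]#[N+:7][CH2-:6].CS/[CH:4]=[CH:1]/C>>CS[C@H:4]1[CH:5]=[N:7][CH2:6][C@@H:1]1C`. The chain offers two end atoms and the alkene offers two carbons, so four atoms take part in the new connections. C5 joins C4 and C6 joins C1: C5-C4 forms and C6-C1 forms in the same step, and C4-C1 drops to a single bond. The drawn product `CS[C@H:4]1[CH:5]=[N:7][CH2:6][C@@H:1]1C` is a five-membered ring with one nitrogen atom and no formal charge. Going round that ring, the sequence is C4, C5, N7, C6, C1, then back to C4. The methylthio group remains on C4, next to C5, which now carries a double bond to N7, and the methyl group remains on C1, next to the methylene carbon C6. No hydrogen changes its place, and the sulfur atom keeps both of its carbon neighbours. C4 and C1 are stereocentres in the product. A single saddle point connects the complex of the two partners with this ring. Each number in a solvent rests on single points at the gas-phase geometries, in electronic energy at B3LYP-D3(BJ)/def2-SVP, and is set against the gas phase; the barrier is counted from the complex of the two partners; up to 0.5 kcal/mol counts as about the same. The calculation gives the step a barrier of 13.6 kcal/mol in the gas phase. For acetonitrile, the conductor-like model raises the barrier by 1.3 kcal/mol; SMD raises it by 1.1 kcal/mol. For toluene, the conductor-like model raises the barrier by 0.7 kcal/mol; SMD raises it by 0.3 kcal/mol: the second counts as about the same as in the gas phase. Of the two solvents in the conductor-like model, acetonitrile gives the higher barrier, by 0.6 kcal/mol. Charges are IAO charges. The labelled atoms are C4 and C1 of the alkene and C5, N7 and C6 of the three-atom chain; at them C5-C4 forms, C6-C1 forms and C4-C1 drops to a single bond. Signs aside, the labelled atoms bear 0.14 e less charge at the transition state than at the reactant end of the path. Take 100 steps computed alike whose labelled atoms bear over 0.10 e less charge, signs aside, at the transition state: acetonitrile in the conductor-like model lowers the barrier in 31 of them, leaves it about the same in 35 and raises it in 34; this step is among the 34 with the higher barrier; in SMD acetonitrile raises this step's barrier.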